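Two bonds have to be made in `[CH:5]#[N+:3][CH2-:2].COc1ccc(C[C:4]#[CH:6])cc1>>COc1ccc(C[C:4]2=[CH:6][CH:5]=[N:3][CH2:2]2)cc1`: C5-C6 and C2-C4. Nothing is broken outright as drawn; the triple bond C6-C4 becomes a double bond.

As drawn, from left to right, this step is a 1,3-dipolar cycloaddition of a nitrile ylide to an alkyne.

What does the ylide bring? `[CH:5]#[N+:3][CH2-:2]` is a chain of three heavy atoms with the nitrogen N3 in the middle, and N3 carries the formal positive charge. On one side stands C5, which bears one hydrogen and a triple bond to that nitrogen. On the other side stands C2, a methylene end with a single bond to the nitrogen and the formal negative charge.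

What does the alkyne bring? `COc1ccc(C[C:4]#[CH:6])cc1` is a terminal alkyne. C6 is its open end and bears one hydrogen. C4 is its substituted end and bears a methylene group, which links it to a benzene ring. That ring carries a methoxy group in the para position, and the ring stands one methylene group away from C4.

Which end meets which? The labels pair the two ends that bear one hydrogen apiece, C5 and C6, with each other. The methylene end C2 meets the substituted carbon C4.

What is new in the product? `COc1ccc(C[C:4]2=[CH:6][CH:5]=[N:3][CH2:2]2)cc1` holds a five-membered ring of four carbons and one nitrogen, closed by C5-C6 and C2-C4. C4 keeps its benzyl substituent and now bears a double bond to C6, C5 bears a double bond to the nitrogen, and C2 is a ring methylene group. The formal charges are gone.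

Barriers from the separated molecules, in electronic energy, in the gas phase, on geometries optimised at B3LYP-D3(BJ)/def2-SVP. 6.3 kcal/mol at B3LYP-D3(BJ)/def2-SVP, 8.8 kcal/mol at ωB97M-V/def2-TZVP: this step's barrier moves by +2.5 kcal/mol between the two. Of its class 50 steps are computed alike: for them that move has a median of +2.9 kcal/mol, and eight of ten lie between +2.4 kcal/mol and +4.6 kcal/mol: this step lies inside that span. The barrier at B3LYP-D3(BJ)/def2-SVP with the class's median added came within 1.7 kcal/mol of the barrier at ωB97M-V/def2-TZVP in eight of ten or more of these steps: allow for as much on a next step of the class. For this step too the sum came within the allowance: 9.2 kcal/mol, 0.4 kcal/mol from its barrier at ωB97M-V/def2-TZVP; taken as it is, the barrier at B3LYP-D3(BJ)/def2-SVP misses that at ωB97M-V/def2-TZVP by 2.5 kcal/mol; this step is itself among the 50 steps counted.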